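Take the step as drawn and read off what sits on or next to the reacting atoms: `C[N:2]=[C:8]=Nc1ccccc1F.C[C:4](=[O:1])[OH:3]>>C[NH:2]/[C:8](=N/c1ccccc1F)[O:1][C:4](C)=[O:3]`. The step drawn here, read from left to right, is an addition of a carboxylic acid to a carbodiimide over a ring of six, giving the O-acylisourea. What do you have on the left? The first molecule is the carbodiimide. Its central carbon, C8, bears no hydrogen and no carbon group: it has a double bond to N2 and a double bond to a second nitrogen. N2 carries a methyl group. The second nitrogen carries a phenyl ring with a fluorine ortho to that nitrogen. The other molecule is acetic acid. Its C4 bears a methyl group, a double bond to O1 and a single bond to O3, and O3 carries the hydrogen H3. Which bonds must change? Two bonds form and one breaks. O3-H3 breaks, and H3 ends up on nitrogen as N2-H3 forms. O1, the carbonyl oxygen of the acid, bonds to the central carbon: C8-O1 forms. What happens to the double bonds you started with? N2-C8 drops to a single bond. O1-C4 drops to a single bond as well. C4-O3 rises to a double bond. And what is new in the product? N2 now bears the former H3 beside its methyl group, and O1 bridges C8 and C4, with O3 as the carbonyl oxygen on C4. Electronic energies in the gas phase, barriers from the separated molecules; both levels on geometries from B3LYP-D3(BJ)/def2-SVP. The barrier of this step: 8.3 kcal/mol at B3LYP/def2-SVP; 3.7 kcal/mol at B3LYP-D3(BJ)/def2-SVP; the move, -4.6 kcal/mol. In its class, 53 steps computed alike, the same change comes to -4.8 kcal/mol in the median and to between -5.6 kcal/mol and -4.3 kcal/mol in eight of ten: this step lies inside that span. Take the barrier at B3LYP/def2-SVP of a next step computed alike and add the median of its class; the barrier at B3LYP-D3(BJ)/def2-SVP should lie within 0.8 kcal/mol of that: eight of ten or more of the steps counted came within the allowance. Left as it stands, this step's 8.3 kcal/mol at B3LYP/def2-SVP lies 4.6 kcal/mol from its barrier at B3LYP-D3(BJ)/def2-SVP; after the median is added the sum, 3.5 kcal/mol, stands 0.2 kcal/mol away, within the allowance. The 53 steps counted include this step. B3LYP-D3(BJ)/def2-SVP puts this step's barrier too low: on the same geometries ωB97M-V/def2-TZVP gives 10.2 kcal/mol.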